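The drawing comes first: `CCOC(=O)C(=O)CC(=O)/[CH:5]=[CH:3]/c1cccn1Cc1ccccc1Cl.C1[CH:2]=[CH:6][CH:8]=[CH:1]1>>CCOC(=O)C(=O)CC(=O)[C@@H:5]1[C@@H:3](c2cccn2Cc2ccccc2Cl)[C@H:2]2C[C@@H:1]1[CH:8]=[CH:6]2`. The reaction is a Diels-Alder reaction.

Here is how I read the left-hand side. C5 and C3 are the two carbons of an alkene. C5 carries a ketone, and that ketone runs through a methylene group to a second ketone and an ethyl ester. C3 carries a pyrrole ring, and the ring nitrogen bears a chlorobenzyl group. The other partner is cyclopentadiene, with double bonds C2-C6 and C8-C1 and a methylene group joining C2 and C1. On the right-hand side, new bonds C3-C2 and C5-C1 form. C5-C3, C2-C6 and C8-C1 each drop to a single bond, and C6-C8 rises to a double bond. Anyone holding only these drawings wants to know how high the barrier is and how long the new bonds are at the transition state.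

The forecaster had the structures, the bonds that change, the method and the questions, but no number. The forecaster reasoned that the ketone on C5 would activate the alkene only moderately without a catalyst. It reasoned that the pyrrole ring on C3 would push density through the alkene into that carbonyl group. That push should make the alkene less electrophilic and should stabilise the reactant through extended conjugation. Part of that conjugation would be lost at the saddle point. The forecaster thought the side chain would add only some inductive withdrawal, since it would sit behind a methylene group. The forecaster expected a barrier somewhat above that of a simple enone with cyclopentadiene. It reasoned that the attraction between the two partners would add to the barrier as well.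

On the geometry, the forecaster reasoned that the ketone alone would make C3-C2 clearly the more advanced bond, since C3 should carry the largest coefficient in the lowest empty orbital. It expected the size of the pyrrole ring on C3 and the donation from that ring to offset much of this difference. It pictured a nearly synchronous transition state and guessed a length for each new bond.

Now for the calculation. Behind both geometries and energies stands the neural network potential OrbMol v2. The potential aims to copy ωB97M-V with def2-TZVPD. Geometries and energies both carry a correction from a small network trained on like steps at the potential's target DFT level. For the energies, the measure is gas-phase electronic energy, from the two partners' complex. The step comes out with a 19.6 kcal/mol barrier. The blind forecast of 20.0 kcal/mol for the barrier ended up 0.4 kcal/mol too high. For the step as a whole, the computation returns a reaction energy that comes to -17.2 kcal/mol between the path's two minima. The barrier counts from one conformer and arrangement of the partners, and a lower one is not ruled out.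

Turning to the bonds, the charges and the Wiberg bond orders are those of GFN2-xTB. The substrate has taken up electron density at the transition state, and the cyclopentadiene has given up electron density at the saddle point. The two new bonds appear with C3-C2 with a bond order of 0.40 at the saddle point and C5-C1 with a bond order of 0.21. The alkene bond stands at C5-C3 with a bond order of 1.35. The cyclopentadiene ring shows C2-C6 with a bond order of 1.40, C6-C8 with a bond order of 1.39 and C8-C1 with a bond order of 1.51.

Lengths give the plainest view. In the product, the new bonds appear as C3-C2 measuring 1.57 Å at the product end of the path and C5-C1 measuring 1.57 Å at the end of the path. Next to these stands C3-C2 measuring 2.04 Å in the transition state. The forecast of 2.20 Å for C3-C2 lay 0.16 Å too long. The other new bond appears as C5-C1 measuring 2.42 Å in the transition state. The forecast of 2.29 Å for C5-C1 was 0.13 Å too short. The transition state is less synchronous than the forecaster pictured. The carbonyl group on the alkene lies under the diene (endo), and the other approach is not told here.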